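Question: for the ring closure `C/[N+:1]([CH2-:8])=[CH:6]/C#N.C[Si](C)(C)[C:2]#[CH:5]>>C[Si](C)(C)[C:2]1=[CH:5][C@@H:6](C#N)[N:1](C)[CH2:8]1`, follow the changing bonds from the reactant end of the path to the product end and say where the transition state lies and how high it is.

At the reactant end there are two separate molecules and none of the new bonds exists. The three-atom partner is `C/[N+:1]([CH2-:8])=[CH:6]/C#N`. In it N1 carries a formal positive charge and a methyl group, the methylene carbon C8 carries the formal negative charge, and C6 is drawn with a double bond to N1 and bears the cyano group. The two-atom partner is the alkyne `C[Si](C)(C)[C:2]#[CH:5]`, in which C2 bears the trimethylsilyl group and C5 bears a hydrogen. The product `C[Si](C)(C)[C:2]1=[CH:5][C@@H:6](C#N)[N:1](C)[CH2:8]1` is a five-membered ring made of N1, C8, C2, C5 and C6.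

Reading the two sides against each other gives the list of changes. C6-C5 forms, which joins the cyano-bearing carbon to the unsubstituted end of the alkyne. C8-C2 forms, which joins the methylene carbon to the silyl-bearing end. The triple bond C5-C2 drops to a double bond, and the double bond N1-C6 drops to a single bond. Three questions are open. How are the bond changes spread over the path? Where among them does the transition state come? How high is the climb to it?

A word on terms: by bond order is meant the Wiberg bond order in the IAO basis. On the spread of the changes, along the path the bonds change in one stage. For the two new bonds taken singly, C6-C5 is half changed at 53% of the stretch of the path in which the bonds change, and C8-C2 is half changed at 52% of that stretch.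

The transition state is placed next: the transition state comes at 33% of that stretch. Judged by how far the bond changes have come, the transition state is early.

Now energies are needed, and their convention comes with them: what follows is electronic energy at B3LYP-D3(BJ)/def2-SVP in the gas phase wherever nothing else is named, with each barrier counted from the complex of the two partners. The climb to the saddle point is a barrier in electronic energy above the complex of the two partners at B3LYP-D3(BJ)/def2-SVP in the gas phase that comes to 5.8 kcal/mol. A single-point energy on the same geometries yields a barrier in electronic energy above the complex of the two partners at ωB97M-V/def2-TZVP//B3LYP-D3(BJ)/def2-SVP in the gas phase that comes to 6.8 kcal/mol.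

Beyond the saddle point the things to look at are the two carbon-carbon distances across the gap between the partners, and the bond order each has acquired. In the middle of the stretch, at 51% of the stretch of the path in which the bonds change the electronic energy at B3LYP-D3(BJ)/def2-SVP in the gas phase is 1.5 kcal/mol above the complex of the two partners, with C6-C5 at 2.17 Å (bond order 0.47), C8-C2 at 2.19 Å (0.49).

What remains is the product end. The quantities to read there are again the two lengths, to be held against an ordinary carbon-carbon single bond, the two bond orders, and the energy of the ring that has closed. Close to the end, at 96% of that stretch the energy is -44.5 kcal/mol, with C6-C5 at 1.63 Å (bond order 0.92), C8-C2 at 1.62 Å (0.95).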